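Start with what the drawing gives you: `Fc1ccc([C:3]#[N+:2][CH2-:7])cc1.C=[C:4]=[CH2:8]>>C=[C:4]1[C:3](c2ccc(F)cc2)=[N:2][CH2:7][CH2:8]1`. What sits on the reacting atoms? C3 carries a para-fluorophenyl group and is joined to N2, and N2 is joined in turn to C7, a methylene end drawn with the negative charge, while N2 has the positive one. So the left molecule holds a chain of three heavy atoms, C3, N2 and C7, with the aryl group on one end. In the partner, C4 is the central carbon of three in a row: it holds a double bond to C8, a methylene end, and a second double bond to another methylene group that carries no label. Which bonds must change? C3-C4 forms, C7-C8 forms, N2-C3 drops from a triple to a double bond, and C4-C8 drops to a single bond. Look at the right-hand side and you see the result: a five-membered ring, with the aryl group on the carbon next to nitrogen and a methylene group double-bonded to the neighbouring ring carbon.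

The step drawn here, read from left to right, is a 1,3-dipolar cycloaddition of a nitrile ylide to an alkene.

The saddle point and the minima on both sides were optimised at B3LYP-D3(BJ)/def2-SVP in gas phase, and every other level you meet today is a single point on those geometries. Two questions stand open. How high is the barrier of this step, and how far does that number differ from level to level? Unless the sentence names something else, read every energy as electronic energy at B3LYP-D3(BJ)/def2-SVP in the gas phase and every barrier as measured from the separated molecules.

Begin with the level of the geometry. What lies between the separated molecules and the saddle point? The calculation arrives at a 5.8 kcal/mol barrier above the separated molecules, in electronic energy at B3LYP-D3(BJ)/def2-SVP in the gas phase. And the two sides of the reaction? Between them you have a -83.4 kcal/mol reaction energy between the separate, relaxed molecules of the two sides, in electronic energy at B3LYP-D3(BJ)/def2-SVP in the gas phase.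

Now turn to M06-2X/def2-TZVP. How high is the saddle point there? The computed answer is a 9.1 kcal/mol barrier above the separated molecules, in electronic energy at M06-2X/def2-TZVP//B3LYP-D3(BJ)/def2-SVP in the gas phase. From B3LYP-D3(BJ)/def2-SVP to M06-2X/def2-TZVP//B3LYP-D3(BJ)/def2-SVP the barrier, counted from the separated molecules, rises by 3.3 kcal/mol; both barriers are in electronic energy in the gas phase. What of the two sides? Here you find a -84.5 kcal/mol reaction energy between the separate, relaxed molecules of the two sides, in electronic energy at M06-2X/def2-TZVP//B3LYP-D3(BJ)/def2-SVP in the gas phase.

One level remains, ωB97M-V/def2-TZVP. What does the saddle point cost there? This time you get a 9.1 kcal/mol barrier above the separated molecules, in electronic energy at ωB97M-V/def2-TZVP//B3LYP-D3(BJ)/def2-SVP in the gas phase. From B3LYP-D3(BJ)/def2-SVP to ωB97M-V/def2-TZVP//B3LYP-D3(BJ)/def2-SVP the barrier, counted from the separated molecules, rises by 3.3 kcal/mol; both barriers are in electronic energy in the gas phase. For the two sides, the calculation ends with a -88.1 kcal/mol reaction energy between the separate, relaxed molecules of the two sides, in electronic energy at ωB97M-V/def2-TZVP//B3LYP-D3(BJ)/def2-SVP in the gas phase.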